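`CS[c:7]1o[cH:3][cH:9][cH:2]1.c1coc(C[CH:4]=[O:8])c1`

Structures first. I start with the furan `CS[c:7]1[cH:2][cH:9][cH:3]o1`. A methylthio group sits on C7. C3 carries only a hydrogen. The ring oxygen joins C7 and C3. The partner is an aldehyde, with C4 as its carbonyl carbon and O8 as its oxygen. The reaction as drawn for the 2-furyl member is `CS[c:7]1o[cH:3][cH:9][cH:2]1.c1coc(C[CH:4]=[O:8])c1>>CS[C@@:7]12O[C@@H:3]([CH:9]=[CH:2]1)[C@H:4](Cc1ccco1)[O:8]2`. For the fluoro member it is `CS[c:7]1o[cH:3][cH:9][cH:2]1.FC[CH:4]=[O:8]>>CS[C@:7]12O[C@H:3]([CH:9]=[CH:2]1)[C@@H:4](CF)[O:8]2`. Two bonds form: C3-C4 and C7-O8. The drawn product is a bridged bicycle. C4-O8 drops to a single bond. C9-C2 rises to a double bond. C3-C9 and C2-C7 drop to single bonds.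

What differs? One group. C4 carries a methylene carbon in both aldehydes, `[O:8]=[CH:4]Cc1ccco1` and `[O:8]=[CH:4]CF`. That carbon bears a 2-furyl ring in one member and a fluorine in the other. The change sits next to C4, on an atom that gains no bond.

From these structures the forecaster reasoned that the furan would donate into the carbonyl. It reasoned that anything lowering the carbonyl's empty orbital should lower the barrier. It expected fluorine to make C4 poorer in electrons through the bond framework. It expected the furylmethyl group to be near-neutral toward the carbonyl. The forecaster judged this pull of fluorine to be the dominant effect. It expected the fluoro member to have the lower barrier. It also guessed a size for the gap.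

Unless the sentence names something else, read every energy as electronic energy at ωB97M-V/def2-TZVP on geometries from B3LYP-D3(BJ)/def2-SVP in the gas phase and every barrier as measured from the separated molecules. The members are compared by their exo transition states, and the endo ones are left out. The blind forecast that the fluoro member would have the lower barrier holds: the barrier in electronic energy above the separated molecules at ωB97M-V/def2-TZVP//B3LYP-D3(BJ)/def2-SVP in the gas phase for the fluoro member, 17.0 kcal/mol, is lower than that for the 2-furyl member, 19.0 kcal/mol. On the size of the gap, the blind forecast of 2.0 kcal/mol for the gap by which the fluoro member would lie below the other, both barriers taken in electronic energy above the separated molecules at ωB97M-V/def2-TZVP//B3LYP-D3(BJ)/def2-SVP in the gas phase, came out exactly right, which counts as a hit. I note the result for the pair: the barrier in electronic energy above the separated molecules at ωB97M-V/def2-TZVP//B3LYP-D3(BJ)/def2-SVP in the gas phase of the fluoro member lies 2.0 kcal/mol below that of the 2-furyl member.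

Now the transition states. The changed group stands next to C4. The bond to ask about is C3-C4, with C7-O8 beside it. By bond order is meant the Wiberg bond order in the IAO basis, at B3LYP-D3(BJ)/def2-SVP. At the transition state of the 2-furyl member, C3-C4 is further along than C7-O8. Turning to the fluoro member, C3-C4 is further along than C7-O8 at the transition state of the fluoro member. Distances and shares come next. The two members are about the same in the C3-C4 distance, the C7-O8 distance, the share of its change in bond order that C3-C4 has made and the share of its change in bond order that C7-O8 has made, all at the transition state. Where on the path does each saddle point stand? The transition state is central in both members. Where does the step end? The reaction energy in electronic energy between the separate, relaxed molecules of the two sides at ωB97M-V/def2-TZVP//B3LYP-D3(BJ)/def2-SVP in the gas phase for the 2-furyl member, -1.8 kcal/mol, and that for the fluoro member, -2.8 kcal/mol, are about the same. One more pair of barriers remains. The barrier in electronic energy above the separated molecules at B3LYP-D3(BJ)/def2-SVP in the gas phase for the fluoro member, 13.5 kcal/mol, is lower than that for the 2-furyl member, 16.4 kcal/mol.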